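To which neighbouring ring carbon does the ester group of `CCC1=C[C@](C)(C(=O)OC)C=C1` shift, and how do the two possible paths compare?

With labels, the reactant is `CC[C:2]1=[CH:6][C@:8](C)([C:1](=O)OC)[CH:4]=[CH:9]1`. It is a five-membered carbon ring with two ring double bonds and one saturated ring carbon. The saturated ring carbon is C8. It bears a methyl group and the ester group, and the carbonyl carbon of that ester group is C1. C8 has two ring neighbours, C6 and C4, and each of them carries one hydrogen. C6 is double-bonded to C2, and C2 bears the ethyl group. C4 is double-bonded to C9, and C9 is joined to C2. C6 therefore stands right beside the ethyl-bearing carbon, and C9 lies between C4 and that carbon.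

The ester group has two places to go, and the paths take their names from them. The shift towards the group is drawn `CC[C:2]1=[CH:6][C@:8](C)([C:1](=O)OC)[CH:4]=[CH:9]1>>CC[C:2]1=[CH:9][CH:4]=[C:8](C)[C@H:6]1[C:1](=O)OC`. On this path C1-C6 forms and C1-C8 breaks. C6-C2 drops to a single bond and C9-C4 drops to a single bond, while C2-C9 rises to a double bond and C8-C4 rises to a double bond. C6 ends up as the saturated ring carbon, with one hydrogen and the ester group, and C8 keeps its methyl group.

The shift to the remote carbon is drawn `CC[C:2]1=[CH:6][C@@:8](C)([C:1](=O)OC)[CH:4]=[CH:9]1>>CC[C:2]1=[CH:9][C@H:4]([C:1](=O)OC)[C:8](C)=[CH:6]1`. This drawing starts from the mirror image of the reactant shown above, but either enantiomer can take either path. Here C1-C4 forms and C1-C8 breaks. C4-C9 drops to a single bond and C2-C6 drops to a single bond, while C9-C2 rises to a double bond and C8-C6 rises to a double bond. C4 ends up as the saturated ring carbon, with one hydrogen and the ester group.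

C1-C8 breaks on both paths, and the fork lies in the new bond: C1-C6 on one path, C1-C4 on the other. For what comes below, the bond orders are of Wiberg's kind, in the IAO basis, at B3LYP-D3(BJ)/def2-SVP. Three questions are open. Where do the changing bonds stand at each transition state? How high is each barrier? Do the two barriers separate the paths?

Between C8 and C6, the optimised structure shows 1.85 Å for C1-C6 and 1.86 Å for C1-C8 at the transition state of the shift towards the group path. Between C8 and C4, the computed structure shows 1.88 Å for C1-C4 and 1.89 Å for C1-C8 at the transition state of the shift to the remote carbon path.

Energies come next, and the level here is ωB97M-V/def2-TZVP//B3LYP-D3(BJ)/def2-SVP in the gas phase and the kind of energy electronic energy, save where another is named; a barrier is measured from the reactant at its lowest located minimum. Both barriers count from the reactant. The barrier in electronic energy above the reactant at its lowest located minimum at ωB97M-V/def2-TZVP//B3LYP-D3(BJ)/def2-SVP in the gas phase on the shift towards the group path, 31.1 kcal/mol, and that on the shift to the remote carbon path, 30.8 kcal/mol, are about the same. How wide is the gap between them? The barrier in electronic energy above the reactant at its lowest located minimum at ωB97M-V/def2-TZVP//B3LYP-D3(BJ)/def2-SVP in the gas phase of the shift to the remote carbon path and that of the shift towards the group path lie 0.3 kcal/mol apart, which counts as about the same. For the fork as a whole, the shift to the remote carbon path and the shift towards the group path lie too close to name a winner.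

What do the two transition states show side by side? The two paths are about the same in the mean share of their change in bond order that the two forming and breaking bonds have made and the synchronicity, all at the transition state. Where does each one lie along its path? The transition state is central in both paths. How do the breaking and the forming bond stand to each other on the shift towards the group? C1-C8 and C1-C6 are about equally far along at the transition state of the shift towards the group path. Turning to the remote carbon, C1-C4 at the transition state of the shift to the remote carbon path, 1.88 Å, and C1-C8, 1.89 Å, are about the same.

What of the far ends of the paths? The products are `CCC1=CC=C(C)[C@H]1C(=O)OC` and `CCC1=C[C@H](C(=O)OC)C(C)=C1`. They differ in which ring carbon holds the ester group and in where the ring double bonds lie. The reaction energy in electronic energy between the reactant and the product, each at its lowest located minimum at ωB97M-V/def2-TZVP//B3LYP-D3(BJ)/def2-SVP in the gas phase on the shift towards the group path, -3.4 kcal/mol, and that on the shift to the remote carbon path, -3.8 kcal/mol, are about the same.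

A second pair of barriers comes from the geometry calculation itself. The barrier in electronic energy above the reactant at its lowest located minimum at B3LYP-D3(BJ)/def2-SVP in the gas phase on the shift towards the group path, 27.8 kcal/mol, and that on the shift to the remote carbon path, 27.9 kcal/mol, are about the same.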